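Let us start with what is drawn on the board. The reactant is `C[C@H]1N[C@H]1[C@H]1CO1`, with labels `C1O[C@H:9]1[C@@H:3]1N[C@@H:1]1[CH3:8]`. It holds two three-membered rings joined by a single bond: an aziridine made of C1, C3 and the nitrogen, and an epoxide that contains C9. C1 carries a methyl group, whose carbon is C8, and H8 is one of the hydrogens on it. C3 is bonded to C9, and C9 carries H9. We can walk along a chain of four carbons, C8, C1, C3, C9, with a hydrogen at each end.

The products are `[CH2:8]=[CH:1]N[CH:3]=[C:9]1CO1` and `[H][H]`. To get there, C8-H8 breaks, C9-H9 breaks and C1-C3 breaks, while H8-H9 forms. C8-C1 rises to a double bond, and C3-C9 rises to a double bond as well. The nitrogen keeps both of its carbons, and the epoxide ring stays closed. The reacting atoms form a ring of six atoms at the transition state.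

What would one say from the structures alone? The forecaster reasoned that the carbon-carbon bond of the aziridine is the softest coordinate of the set. It expected that bond to stretch ahead of the bond from the methyl carbon to its hydrogen. The forecaster pictured a second phase in which the two hydrogens would be drawn toward each other, so that the path would run in two stages. It expected a late transition state, with the small ring largely open and the hydrogen pair close to assembled. For the height, the forecaster reasoned that opening the aziridine should pay back part of the cost of expelling hydrogen, and that the nitrogen lone pair should help as the ring opens.

Now we walk the computed path. We need our conventions on the board: barriers are counted from the minimum at the reactant end of the path; unless something else is named they are given in electronic energy, in the gas phase, at B3LYP-D3(BJ)/def2-SVP. Also, bond orders are Wiberg bond orders in the IAO basis and charges are IAO charges.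

We go to the top of the profile and look at all four changing bonds around the ring of reacting atoms. There, 55% into the stretch of the path in which the bonds change, the electronic energy at B3LYP-D3(BJ)/def2-SVP in the gas phase stands at 79.9 kcal/mol above the minimum at the reactant end of the path; H8-H9 is 0.93 Å long (bond order 0.54), C8-H8 is 1.58 Å long (0.33), C1-C3 is 2.03 Å long (0.35), C9-H9 is 1.54 Å long (0.33). This is the place of the saddle point, and on its position the blind forecast that the transition state would be late holds: judged by how far the bond changes have come, the transition state is late.

What about the two bonds to hydrogen at the two ends of the chain? In the calculation, along the path C8-H8 and C9-H9 change together. Regarding the aziridine bond and the methyl hydrogen: the blind forecast that C1-C3 would change before C8-H8 along the path stays open: the calculation does not settle it. The forecast that the path would run in two stages does not hold: the path runs in one stage.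

How high is the top? The path itself has a 79.9 kcal/mol barrier in electronic energy above the minimum at the reactant end of the path at B3LYP-D3(BJ)/def2-SVP in the gas phase. A single-point energy on the same geometries yields an 88.5 kcal/mol barrier in electronic energy above the minimum at the reactant end of the path at ωB97M-V/def2-TZVP//B3LYP-D3(BJ)/def2-SVP in the gas phase. As to the height, the blind forecast of 40.0 kcal/mol for the barrier in electronic energy above the minimum at the reactant end of the path at B3LYP-D3(BJ)/def2-SVP in the gas phase lies 39.9 kcal/mol under the calculated value.

Finally we move on toward the product end and ask where the hydrogen pair stands relative to the two carbons it came from, and what separates C1 from C3. Here, 98% into the stretch of the path in which the bonds change, the electronic energy at B3LYP-D3(BJ)/def2-SVP in the gas phase stands at 63.1 kcal/mol above the minimum at the reactant end of the path; H8-H9 is 0.78 Å long (bond order 0.92), C8-H8 is 2.05 Å long (0.04), C1-C3 is 2.13 Å long (0.07), C9-H9 is 2.05 Å long (0.04).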